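Start with the groups on the reacting carbons, and read them from the step as drawn: `C[C@H]1[C@@H](C=O)[C@@H:9]2[N:4]=[N:8][C@@:6]1(C)[N:3]=[N:5]2>>C[C@H]1[C@@H](C=O)[CH:9]=[N:4][N:8]=[C:6]1C.[N:5]#[N:3]`. What does C6 carry? A methyl group, and with its three ring neighbours that makes four bonds to heavy atoms, a quaternary carbon. And C9? A hydrogen, with three ring neighbours beside it. Now look one atom further out. The ring carbon bonded to C6 bears another methyl group, the ring carbon bonded to C9 bears the aldehyde group, and those two substituted ring carbons are bonded to each other. So the two bridgeheads are unlike as drawn, in their own groups and in their neighbours' groups.

What links C6 and C9? You can count three bridges of two atoms each: N3 and N5 joined by a double bond, N4 and N8 joined by a double bond, and the pair of substituted carbons. Any two of these bridges, with C6 and C9, make a six-membered ring.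

As drawn, from left to right, this step is a retro-Diels-Alder loss of dinitrogen from the bicyclic adduct of an azine and an alkene.

Now walk through the bonds, as you would at the board. Which bonds break? C6-N3 breaks, and N5-C9 breaks, in the same step. What becomes of the bridge that is cut out? It leaves as dinitrogen, `[N:5]#[N:3]`, and N3-N5 rises to a triple bond. What becomes of the rest? On the side of the other nitrogen bridge, C6-N8 rises to a double bond, C9-N4 rises to a double bond, and N4-N8 drops to a single bond.

The organic product is `C[C:6]1=[N:8][N:4]=[CH:9][C@H](C=O)[C@@H]1C`, a six-membered ring of C6, N8, N4, C9 and the two substituted carbons. Check the groups again, and you will find each one where it stood: the methyl group on C6, the hydrogen on C9, the aldehyde group and the other methyl group on their ring carbons. Both bridgeheads now have three neighbours each, and each of them is joined to a nitrogen by a double bond.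

So you have two ends of a path, and two bonds to follow along it. How far have those bonds come at the saddle point?

Energies are electronic, at B3LYP-D3(BJ)/def2-SVP in the gas phase, counted from the minimum at the reactant end of the path; how far a bond has come means the share made of its change in Wiberg bond order between the path's two ends. 10.8 kcal/mol is the barrier, -36.0 kcal/mol the reaction energy. The saddle point has C6-N3 at 1.83 Å (bond order 0.54) and N5-C9 at 1.82 Å (bond order 0.56). On the mean the two breaking bonds have come 43% of their way at the saddle point; the 376 steps of its class computed alike show a median of 39%, eight of ten between 36% and 42%: this step lies at the upper edge of that span, within a point of its end. Of these steps the half with a reaction energy of -35.3 kcal/mol or under has its saddle points at a median of 38%, the other half at 39%: within a point of each other: in this class the two halves do not part; this step is of the more downhill half. Beside two other classes computed alike, from the most downhill on, each with its median reaction energy and the median of how far the bonds have come at its saddle points: this step's own class, 376 steps: -35.3 kcal/mol, 39%; 210 steps of the kind an electrocyclic ring opening of a cyclobutene: -9.5 kcal/mol, 45%; 49 steps of the kind a 1,5-shift of a silyl group between the two oxygens of a silyl enol ether of a 1,3-dicarbonyl compound: +0.7 kcal/mol, 50%. On a next step of this step's class allow for 3 points to either side of the class's median: eight of ten or more of its steps lie within that.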